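Notes to self on this one. Bonds to make in `CC[C:8]#[N+:6][CH2-:2].CS[C:4]#[C:1]C>>CC[C:8]1=[N:6][CH2:2][C:1](C)=[C:4]1SC`: C8-C4 and C2-C1, two new carbon-carbon bonds. No bond breaks outright in the drawing. C4-C1 and N6-C8 are each a triple bond on the left and a double bond on the right, and they stay in the product as part of the ring.

The step drawn here, read from left to right, is a 1,3-dipolar cycloaddition of a nitrile ylide to an alkyne.

Reading the left side atom by atom: `[CH2-:2][N+:6]#[C:8]CC` has an ethyl group on C8, a positive charge on N6 and a negative charge on the methylene carbon C2. Then `C[C:1]#[C:4]SC` has a methylthio group on C4 and a methyl group on C1. Three atoms from one partner and two from the other close a ring. The product `CC[C:8]1=[N:6][CH2:2][C:1](C)=[C:4]1SC` is a five-membered ring with no formal charges. In it, C2 is a methylene carbon between N6 and C1, the ethyl group is still on C8, and the methylthio group is still on C4.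

How high is the barrier on the way to this ring? How much does its number differ from level to level? And what about the reaction energy?

All the structures come from one optimisation: the saddle point and the minima on both sides were optimised at B3LYP-D3(BJ)/def2-SVP, and each other level here is a single point on those structures. What follows is electronic energy at B3LYP-D3(BJ)/def2-SVP in the gas phase, with each barrier counted from the separated molecules, wherever nothing else is named.

For the geometry's own level, the calculation gives a barrier of 4.1 kcal/mol in electronic energy above the separated molecules at B3LYP-D3(BJ)/def2-SVP in the gas phase. Keeping the functional and changing the basis set, the single points come to a barrier of 5.7 kcal/mol in electronic energy above the separated molecules at B3LYP-D3(BJ)/def2-TZVP//B3LYP-D3(BJ)/def2-SVP in the gas phase. Another functional with another basis set, again as single points, yields a barrier of 6.4 kcal/mol in electronic energy above the separated molecules at M06-2X/6-311+G(d,p)//B3LYP-D3(BJ)/def2-SVP in the gas phase.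

Now the two ends of the step, the ring against the two separate starting molecules, in the same order of levels. The geometry's own level has a reaction energy of -93.1 kcal/mol in electronic energy between the separate, relaxed molecules of the two sides at B3LYP-D3(BJ)/def2-SVP in the gas phase. The single points with the other basis set return a reaction energy of -86.8 kcal/mol in electronic energy between the separate, relaxed molecules of the two sides at B3LYP-D3(BJ)/def2-TZVP//B3LYP-D3(BJ)/def2-SVP in the gas phase. Those with the other functional and basis set come to a reaction energy of -94.1 kcal/mol in electronic energy between the separate, relaxed molecules of the two sides at M06-2X/6-311+G(d,p)//B3LYP-D3(BJ)/def2-SVP in the gas phase.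

Back to the barrier, this time as the difference from the geometry's own level, taking the levels in that order again. In electronic energy in the gas phase, the change from B3LYP-D3(BJ)/def2-SVP to B3LYP-D3(BJ)/def2-TZVP//B3LYP-D3(BJ)/def2-SVP raises the barrier, counted from the separated molecules, by 1.6 kcal/mol. For the remaining level, in electronic energy in the gas phase, the change from B3LYP-D3(BJ)/def2-SVP to M06-2X/6-311+G(d,p)//B3LYP-D3(BJ)/def2-SVP raises the barrier, counted from the separated molecules, by 2.3 kcal/mol.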